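Student: How high is the barrier of this step, and what exactly does that one number mean?

Tutor: Start with the drawing: `C[CH:9]([CH3:1])[S@:2](C)=[N:3]C(=O)c1ccccc1Cl>>C[CH:9]=[CH2:1].C[S:2][NH:3]C(=O)c1ccccc1Cl`. S2 carries a methyl group and the isopropyl carbon C9, and it is double-bonded to N3. N3 carries an acyl group, a benzoyl group with chlorine on its ring. C9 bears a methyl group and C1, and C1 holds H1. Across the arrow, H1-N3 forms, H1-C1 breaks, C9-S2 breaks, S2-N3 drops to a single bond, and C1-C9 rises to a double bond. The step drawn here, read from left to right, is a syn elimination of a sulfilimine over five centres, the nitrogen taking the beta hydrogen, giving an alkene and a sulfenamide.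

What would one expect from these structures? The forecaster reasoned that the acyl group would make N3 a weaker base and would raise the barrier somewhat. It judged that N3 would stay a competent internal base all the same. The forecaster thought the methyl group on C9 would stabilize partial positive character at that carbon. The cyclic arrangement should cost energy, since H1 would have to eclipse the carbon-sulfur bond. The forecaster reasoned that the new bond to hydrogen, the new pi bond and the relaxed sulfur-nitrogen bond would roughly offset the sigma bonds lost. It expected the conjugation lost at sulfur and the terminal alkene to leave the reaction uphill in electronic energy.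

Now we need a number for the climb. Unless something else is named, an energy here is an electronic energy at ωB97M-V/def2-TZVP on geometries from B3LYP-D3(BJ)/def2-SVP in the gas phase and a barrier is counted from the reactant at its lowest located minimum. For this step the calculation arrives at a 33.1 kcal/mol barrier at ωB97M-V/def2-TZVP//B3LYP-D3(BJ)/def2-SVP in the gas phase, in electronic energy, above the reactant at its lowest located minimum. The blind forecast of 28.0 kcal/mol for the barrier in electronic energy above the reactant at its lowest located minimum at ωB97M-V/def2-TZVP//B3LYP-D3(BJ)/def2-SVP in the gas phase came out 5.1 kcal/mol too low.

Next, ask where the count starts. The path has its own reactant end, and that count comes to a 33.1 kcal/mol barrier at ωB97M-V/def2-TZVP//B3LYP-D3(BJ)/def2-SVP in the gas phase, in electronic energy, above the minimum at the reactant end of the path.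

Then take the level of theory. One set of structures, the saddle point and the minima on both sides as optimised at B3LYP-D3(BJ)/def2-SVP, gives a barrier in electronic energy above the reactant at its lowest located minimum in the gas phase of 22.9 kcal/mol at B3LYP-D3(BJ)/def2-SVP, 26.1 kcal/mol at B3LYP-D3(BJ)/6-31G(d), 29.3 kcal/mol at M06-2X/6-311+G(d,p), 31.8 kcal/mol at M06-2X/6-31G(d) and 33.1 kcal/mol at ωB97M-V/def2-TZVP. Each of these can be set against the geometry's own level. In the first comparison, going from B3LYP-D3(BJ)/def2-SVP to B3LYP-D3(BJ)/6-31G(d)//B3LYP-D3(BJ)/def2-SVP, in electronic energy in the gas phase, raises the barrier, counted from the reactant at its lowest located minimum, by 3.2 kcal/mol. In the second, going from B3LYP-D3(BJ)/def2-SVP to M06-2X/6-31G(d)//B3LYP-D3(BJ)/def2-SVP, in electronic energy in the gas phase, raises the barrier, counted from the reactant at its lowest located minimum, by 8.9 kcal/mol. In the third, going from B3LYP-D3(BJ)/def2-SVP to M06-2X/6-311+G(d,p)//B3LYP-D3(BJ)/def2-SVP, in electronic energy in the gas phase, raises the barrier, counted from the reactant at its lowest located minimum, by 6.4 kcal/mol.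

Continuum media come last. With the first model, going from the gas phase to a conductor-like polarizable continuum model of acetonitrile at B3LYP-D3(BJ)/def2-SVP, in electronic energy, raises the barrier, counted from the reactant at its lowest located minimum, by 1.3 kcal/mol. With the second, going from the gas phase to the SMD (solvation model based on density) continuum model of acetonitrile at B3LYP-D3(BJ)/def2-SVP, in electronic energy, moves the barrier, counted from the reactant at its lowest located minimum, by 0.9 kcal/mol: the two values count as about the same. For the other solvent, going from the gas phase to a conductor-like polarizable continuum model of toluene at B3LYP-D3(BJ)/def2-SVP, in electronic energy, moves the barrier, counted from the reactant at its lowest located minimum, by 0.7 kcal/mol: the two values count as about the same. Its second model completes the series: going from the gas phase to the SMD (solvation model based on density) continuum model of toluene at B3LYP-D3(BJ)/def2-SVP, in electronic energy, moves the barrier, counted from the reactant at its lowest located minimum, by 0.3 kcal/mol: the two values count as about the same.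

Finally, see where the step leads. The path ends with a reaction energy of -3.2 kcal/mol at ωB97M-V/def2-TZVP//B3LYP-D3(BJ)/def2-SVP in the gas phase, in electronic energy, between the minima at the two ends of the path. The geometry's own level has a reaction energy of -8.9 kcal/mol at B3LYP-D3(BJ)/def2-SVP in the gas phase, in electronic energy, between the minima at the two ends of the path. The calculation also has a reaction energy of 2.8 kcal/mol at ωB97M-V/def2-TZVP//B3LYP-D3(BJ)/def2-SVP in the gas phase, in electronic energy, between the separate, relaxed molecules of the two sides. The blind forecast of 4.0 kcal/mol for the reaction energy in electronic energy between the separate, relaxed molecules of the two sides at ωB97M-V/def2-TZVP//B3LYP-D3(BJ)/def2-SVP in the gas phase came out 1.2 kcal/mol too high, which counts as a hit.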